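`C[N+:2]([B-:4](F)(F)[CH2:1][C:8](c1cccc(C#N)c1)=[CH2:7])=[CH2:5]>>C[N:2]([B:4](F)F)[CH2:5][CH2:7][C:8](c1cccc(C#N)c1)=[CH2:1]`

`C[N+:2]([B-:4](F)(F)[CH2:1][C:8](C(F)F)=[CH2:7])=[CH2:5]>>C[N:2]([B:4](F)F)[CH2:5][CH2:7][C:8](C(F)F)=[CH2:1]`

The two reactions drawn here belong to one class: read from left to right, each is a transfer of the allyl group from boron to the imine carbon within the adduct of an allylborane with an imine, over a ring of six, giving an aminoborane.

Everything around the reacting atoms is common to the 3-cyanophenyl member and the difluoromethyl member. In each reactant, the boron atom B4 carries two fluorines and a formal negative charge. It is bonded to the allyl carbon C1 and to the imine nitrogen N2. N2 carries a methyl group and a formal positive charge, and it is double-bonded to the methylene carbon C5. From C1 the allyl unit runs to C8, which is double-bonded to the terminal methylene carbon C7.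

In both reactions C7-C5 forms and C1-B4 breaks. In the same step C7-C8 drops to a single bond, C8-C1 rises to a double bond, and N2-C5 drops to a single bond.

The one group that is changed stands on C8. In the 3-cyanophenyl member it is a benzene ring joined to C8, with a cyano group meta to that attachment. In the difluoromethyl member it is a single carbon bearing two fluorines and one hydrogen. C8 belongs to neither the forming bond nor the breaking bond, and it is bonded directly to C7 and C1, the two carbons at which those bonds change.

Each product is an uncharged aminoborane. Its N2 bears the methyl group, the three-coordinate boron B4 with its two fluorines, and a chain that runs through C5 and C7 to C8. There the changed group sits beside a terminal double bond to the methylene carbon C1.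

A barrier means, for both members, the height above the reactant at its lowest located minimum; all barriers here are electronic energies from one level, B3LYP-D3(BJ)/def2-SVP; a gap is called only where it is larger than 1.0 kcal/mol; each structure is the one optimised in the gas phase, with the solvent model added by a single-point calculation.

In the gas phase the calculation gives 4.7 kcal/mol for the 3-cyanophenyl member and 7.5 kcal/mol for the difluoromethyl member: the two lie 2.8 kcal/mol apart, and the 3-cyanophenyl member has the lower barrier.

For the 3-cyanophenyl member the barrier in a conductor-like polarizable continuum model of toluene is 5.6 kcal/mol, for the difluoromethyl member it is 8.6 kcal/mol; the gap is 3.0 kcal/mol, and the lower barrier is the 3-cyanophenyl member's.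

The barriers move by +0.9 kcal/mol for the 3-cyanophenyl member and by +1.1 kcal/mol for the difluoromethyl member between the gas phase and the conductor-like model of toluene; taken as the difluoromethyl member's barrier less the 3-cyanophenyl member's, the gap is +2.8 kcal/mol in the gas phase and +3.0 kcal/mol in the conductor-like model of toluene, a move of 0.2 kcal/mol.

With 213 pairs of 158 reactions of this class counted, a single barrier moves by a median of 1.1 kcal/mol, the gap of a pair by a median of 0.3 kcal/mol, signs left aside; eight of ten gaps stay within 0.6 kcal/mol; of the 136 pairs with a called gap in the gas phase the order is the same in the conductor-like model of toluene for 129, the other way round for none and too close to call for 7; the class's count takes in this pair too.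

Where a further pair of the class comes in, the gap in the gas phase stands for the gap in the conductor-like model of toluene, give or take 0.6 kcal/mol in eight cases of ten; a single barrier is another matter: its median move, 1.1 kcal/mol, is at least twice the gap's, 0.3 kcal/mol; none of these numbers says how accurate the continuum model is.

The gap of this pair moves by 0.2 kcal/mol, which lies within the 0.6 kcal/mol that covers eight cases of ten; the order of the two holds, with the 3-cyanophenyl member the lower in the gas phase as in the conductor-like model of toluene.

How often such an estimate holds was counted on some computed cases of the class; for further cases it may hold less often.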